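Question: on one set of geometries, how far does the barrier of the step `Cl[C:2]1=[CH:4]C[CH:7]=[CH:9]1.C[Si](C)(C)C[CH:3]=[O:1]>>C[Si](C)(C)C[C@@H:3]1[C@H:4]2C[C@H:7]([CH:9]=[C:2]2Cl)[O:1]1` differ from level to level?

Answer: two bonds have to be made, C4-C3 and C7-O1, and no single bond of either reactant is broken. What is lost is double-bond character: C3-O1 drops to a single bond, C4-C2 drops to a single bond and C9-C7 drops to a single bond, while C2-C9 rises to a double bond. In `Cl[C:2]1=[CH:4]C[CH:7]=[CH:9]1`, a ring of five atoms, the chlorine stands on C2. The diene runs from C4 through C2 and C9 to C7, and a methylene group closes the ring between C4 and C7. The partner `C[Si](C)(C)C[CH:3]=[O:1]` brings the carbon-oxygen double bond C3-O1, with a trimethylsilylmethyl group on C3. C3 has to meet C4, and O1 has to meet C7. In the product `C[Si](C)(C)C[C@H:3]1[O:1][C@H:7]2[CH:9]=[C:2](Cl)[C@@H:4]1C2`, C3 and O1 span C4 and C7, the methylene group stays between them, and the double bond lies between C2 and C9, with the chlorine still on C2. The step drawn here, read from left to right, is a hetero-Diels-Alder reaction of a diene with a heterodienophile.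

The endo saddle point, with the reacting atoms in a ring of six atoms, and the minima on both sides were optimised at B3LYP-D3(BJ)/def2-SVP; every other level is a single point on those geometries. What does going from the geometry's own level to each of the others do to the barrier? And how high is the barrier at each of them? The level is B3LYP-D3(BJ)/def2-SVP in the gas phase, the energies are given in electronic energy and a barrier is counted from the separated molecules, unless something else is named.

Four other levels stand beside the geometry's own. Two carry its functional name and two carry another, and each pair is taken one basis set after the other. For the first pair, from B3LYP-D3(BJ)/def2-SVP to B3LYP/6-31G(d)//B3LYP-D3(BJ)/def2-SVP the barrier, counted from the separated molecules, rises by 8.4 kcal/mol; both barriers are in electronic energy in the gas phase. For its second member, from B3LYP-D3(BJ)/def2-SVP to B3LYP-D3(BJ)/def2-TZVP//B3LYP-D3(BJ)/def2-SVP the barrier, counted from the separated molecules, rises by 5.2 kcal/mol; both barriers are in electronic energy in the gas phase. Turning to the other functional name, from B3LYP-D3(BJ)/def2-SVP to M06-2X/6-311+G(d,p)//B3LYP-D3(BJ)/def2-SVP the barrier, counted from the separated molecules, rises by 4.2 kcal/mol; both barriers are in electronic energy in the gas phase. For the last of the four, from B3LYP-D3(BJ)/def2-SVP to M06-2X/def2-TZVP//B3LYP-D3(BJ)/def2-SVP the barrier, counted from the separated molecules, rises by 5.7 kcal/mol; both barriers are in electronic energy in the gas phase.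

Now the barriers themselves, in the same order behind the geometry's own level: on the geometries optimised at B3LYP-D3(BJ)/def2-SVP, the saddle point's and those of the minima on both sides, the barrier in electronic energy above the separated molecules in the gas phase comes to 17.0 kcal/mol at B3LYP-D3(BJ)/def2-SVP, 25.4 kcal/mol at B3LYP/6-31G(d), 22.2 kcal/mol at B3LYP-D3(BJ)/def2-TZVP, 21.2 kcal/mol at M06-2X/6-311+G(d,p) and 22.7 kcal/mol at M06-2X/def2-TZVP.

What remains is the step as a whole: how does the product stand against the separated reactants at each level? The calculation gives a -9.2 kcal/mol reaction energy between the separate, relaxed molecules of the two sides, in electronic energy at B3LYP-D3(BJ)/def2-SVP in the gas phase. Next in the same order stands a -0.5 kcal/mol reaction energy between the separate, relaxed molecules of the two sides, in electronic energy at B3LYP/6-31G(d)//B3LYP-D3(BJ)/def2-SVP in the gas phase. Then comes a -1.2 kcal/mol reaction energy between the separate, relaxed molecules of the two sides, in electronic energy at B3LYP-D3(BJ)/def2-TZVP//B3LYP-D3(BJ)/def2-SVP in the gas phase. The third of the single points brings a -10.1 kcal/mol reaction energy between the separate, relaxed molecules of the two sides, in electronic energy at M06-2X/6-311+G(d,p)//B3LYP-D3(BJ)/def2-SVP in the gas phase. The series closes with a -8.5 kcal/mol reaction energy between the separate, relaxed molecules of the two sides, in electronic energy at M06-2X/def2-TZVP//B3LYP-D3(BJ)/def2-SVP in the gas phase.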